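The bonds to be made and broken can be read from `C[C:9]#[N+:1][N-:2]c1ccccc1.c1csc([C:5]#[CH:4])c1>>C[c:9]1[n:1][n:2](-c2ccccc2)[c:5](-c2cccs2)[cH:4]1`: C9-C4 forms and N2-C5 forms, no bond breaks outright, and C9-N1 and C4-C5 each drop from a triple to a double bond. One reactant is an open chain of three atoms, C9, N1 and N2. C9 carries a methyl group and is triple-bonded to N1, which bears a formal positive charge. N2 bears a formal negative charge and a phenyl group. The other reactant is a thiophene with an ethynyl group on a ring carbon next to the sulfur. C5 is the carbon of that group attached to the thiophene ring, and C4 is its terminal carbon, which bears one hydrogen. The product holds a new five-membered ring of three carbons and two adjacent nitrogens. Neither formal charge remains in it. N2 now bears the phenyl group and single bonds to N1 and C5, and the thienyl group on C5 stands next to that phenyl-bearing nitrogen. C4, with its hydrogen, now links C5 to C9, which bears the methyl group.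

Of this reaction's class 31 reactions are computed by us and summarised on a card (the numbers of one class's reactions, counted together); each is, as drawn, a 1,3-dipolar cycloaddition of a nitrile imine to an alkyne; all of them pair a nitrile imine with a terminal alkyne; the card takes, of each reaction, the path that bonds the substituted carbon of the alkyne to the nitrogen end of the dipole; each holds 17 to 23 non-hydrogen atoms in all.

At ωB97M-V/def2-TZVP//B3LYP-D3(BJ)/def2-SVP in the gas phase, all energies are electronic; a barrier counts from the separated molecules.

From 1.7 kcal/mol to 7.0 kcal/mol run the middle eight tenths of the card's barriers; the median of all is 3.2 kcal/mol.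

With each member left out in turn, the median of the others misses its barrier by 2.1 kcal/mol on the mean and comes within two kcal/mol for 55% of them.

This reaction's own estimate, made without it, is 3.2 kcal/mol.

Computed, this reaction's barrier comes to 4.8 kcal/mol.

That lies inside the span of the card's middle eight tenths.

Estimate and calculation lie 1.6 kcal/mol apart, the estimate too low; on the mean the card errs by 2.1 kcal/mol, so this miss is the smaller.

At the saddle point, for C9-C4 the card's middle eight tenths run from 2.26 Å to 2.34 Å, the card's estimate is 2.30 Å, the calculated length 2.29 Å; for N2-C5 the card's middle eight tenths run from 2.55 Å to 2.81 Å, the card's estimate is 2.67 Å, the calculated length 2.75 Å.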